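`CC/[CH:5]=[CH:9]/C(=[OH+])/[CH:8]=[CH:6]/F`

Which bonds have to be made and which broken among C5, C6, C8 and C9? You read that off the reaction as drawn: `CC/[CH:5]=[CH:9]/C(=[OH+])/[CH:8]=[CH:6]/F>>CC[C@@H:5]1[CH+:9]C(O)=[CH:8][C@H:6]1F`. The step drawn here, read from left to right, is a Nazarov cyclisation.

Start on the left. What is the reactant? It is an open chain of seven carbons, and as drawn it is a cation. The formal positive charge stands on the oxygen, which bears one hydrogen and has a double bond to the unlabelled carbon in the middle of the reacting unit. On either side of that middle carbon you find an arm: C9 with a double bond to C5, and C8 with a double bond to C6. What sits at the ends of those arms? C5 carries an ethyl group and one hydrogen, and C6 carries a fluorine and one hydrogen. C9 and C8 each carry one hydrogen, and both double bonds are drawn trans.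

Now the changes. C5-C6 forms, joining the two ends of the arms. C5-C9 drops to a single bond, and C8-C6 drops to a single bond. No bond breaks outright.

And the product? It has a new five-membered ring, made up of C5, C9, the middle carbon, C8 and C6. C5 and C6 are now stereocentres, drawn with a defined configuration, and they still bear the ethyl group and the fluorine. The oxygen is now a hydroxyl group on the middle carbon, that carbon has a double bond to C8, and the formal positive charge stands on C9.

Electronic energies in the gas phase, barriers from the reactant at its lowest located minimum; both levels on geometries from B3LYP-D3(BJ)/def2-SVP. -1.7 kcal/mol: by so much this step's barrier moves from B3LYP/def2-SVP, 27.9 kcal/mol, to B3LYP-D3(BJ)/def2-SVP, 26.2 kcal/mol. Eight of ten of the 133 steps of its class computed alike show a move between -2.2 kcal/mol and -0.6 kcal/mol, with a median of -1.4 kcal/mol: this step lies inside that span. For a next step of this class computed alike: add the class's median to the barrier at B3LYP/def2-SVP and allow for 0.8 kcal/mol: in eight of ten or more of these steps the sum lay that near the barrier at B3LYP-D3(BJ)/def2-SVP. For this step too the sum came within the allowance: 26.5 kcal/mol, 0.3 kcal/mol from its barrier at B3LYP-D3(BJ)/def2-SVP; with nothing added the two barriers lie 1.7 kcal/mol apart; this step is itself among the 133 steps counted.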